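Which bonds have to be made and broken in `C[N-:8][N+:3]#[C:4]C(F)(F)F.CN(C)C(=O)[C:7]#[CH:1]>>CN(C)C(=O)[c:7]1[n:8](C)[n:3][c:4](C(F)(F)F)[cH:1]1`? The step drawn here, read from left to right, is a 1,3-dipolar cycloaddition of a nitrile imine to an alkyne.

Two bonds form: C4-C1 is a new bond, and N8-C7 is a new bond. None breaks, and every atom keeps the neighbours it has on the left of the arrow.

What does each molecule bring to these bonds? The nitrile imine `C[N-:8][N+:3]#[C:4]C(F)(F)F` has three reacting atoms in a row: N8, N3 and C4. N8 carries a methyl group and the formal negative charge. N3 carries the formal positive charge and is joined to C4 by a triple bond. C4 carries a trifluoromethyl group. The alkyne `[CH:1]#[C:7]C(=O)N(C)C` offers C7 and C1, which share a triple bond. C7 carries the dimethylamide group through its carbonyl carbon, and C1 carries a hydrogen.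

Which end meets which end? As drawn, C4 bonds to C1, the alkyne carbon with the hydrogen, and N8 bonds to C7, the alkyne carbon with the amide. N3 takes on no new neighbour.

What becomes of the multiple bonds? C4-N3 and C1-C7 are triple bonds on the left of the arrow. On the right each is a ring bond, no longer triple.

What is new in the product? `CN(C)C(=O)[c:7]1[cH:1][c:4](C(F)(F)F)[n:3][n:8]1C` has a five-membered ring of C7, N8, N3, C4 and C1, closed by the two new bonds and free of formal charges. In it C7 bears the amide, N8 the methyl group, C4 the trifluoromethyl group and C1 its hydrogen, while N3 bears no substituent.

What shape do the reacting atoms take at the saddle point? They form a ring of five atoms.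

Both barriers are electronic energies in the gas phase, counted from the complex of the two partners, on geometries from B3LYP-D3(BJ)/def2-SVP. At B3LYP-D3(BJ)/def2-SVP the saddle point lies 2.6 kcal/mol below the separated molecules and above the complex to which they first bind, 8.9 kcal/mol below them: the barriers here count from that complex. The depth of the complex is no sharp number here: in a double-zeta basis close partners borrow each other's basis functions, and that lowers both the complex and the transition state by a few kcal/mol against the separated molecules. 6.3 kcal/mol at B3LYP-D3(BJ)/def2-SVP, 9.8 kcal/mol at ωB97M-V/def2-TZVP: this step's barrier moves by +3.5 kcal/mol between the two. The 153 steps of its class computed alike show +1.8 kcal/mol in the median for that change, eight of ten between +0.7 kcal/mol and +2.9 kcal/mol: this step lies over the upper end of that span. What to allow for on a next step of this class computed alike: 1.1 kcal/mol around the barrier at B3LYP-D3(BJ)/def2-SVP with the class's median added, as in eight of ten or more of these steps. For this step the sum did not come within the allowance: 8.1 kcal/mol, 1.7 kcal/mol from its barrier at ωB97M-V/def2-TZVP; with nothing added the two barriers lie 3.5 kcal/mol apart; this step is one of the 153 steps counted.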